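`C[C:7](CO[CH:4]=[O:9])([C:5]#N)[CH3:2]`

Two bonds have to be made and two have to be given up. C4-C5 forms and O9-H2 forms, while C7-C5 breaks and C2-H2 breaks. In `C[C:7](CO[CH:4]=[O:9])([C:5]#N)[CH3:2]` the cyano carbon C5 stands on the quaternary carbon C7, which also carries the methyl carbon C2 with its hydrogen H2, and C7 is tied through a methylene group and an oxygen to the formyl carbon C4. In `C[C:7](CO[CH:4]([OH:9])[C:5]#N)=[CH2:2]` the cyano group has moved to C4, the former H2 stands on O9, C7-C2 rises to a double bond, and C4-O9 drops to a single bond. At the saddle point the reacting atoms form a ring of six atoms. The saddle point and the minima on both sides of it were optimised at B3LYP-D3(BJ)/def2-SVP in the gas phase; each further level enters as a single point on those structures.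

What remains open is a matter of numbers. How high is the barrier of such a double transfer? By how much does that figure differ when another level is applied to the same stationary points? What share belongs to the dispersion term?

A convention is needed before any energy is quoted: unless something else is named, an energy here is an electronic energy at B3LYP-D3(BJ)/def2-SVP in the gas phase, and a barrier is counted from the minimum at the reactant end of the path.

The differences are taken up ahead of the barriers themselves, beginning with the dispersion correction. For this saddle point, at B3LYP-D3(BJ)/def2-SVP, in electronic energy, the D3(BJ) dispersion term lowers the barrier, counted from the minimum at the reactant end of the path, by 1.7 kcal/mol. The remaining level differs in both its exchange-correlation treatment and its basis set. Here, set against B3LYP-D3(BJ)/def2-SVP, M06-2X/def2-TZVP//B3LYP-D3(BJ)/def2-SVP raises the barrier, counted from the minimum at the reactant end of the path, by 8.1 kcal/mol, both in electronic energy in the gas phase.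

The barriers themselves can now be set side by side for this one saddle point, and no ranking of the three levels is drawn from them. In the calculation, keeping the structures of the saddle point and of the minima on both sides as B3LYP-D3(BJ)/def2-SVP gave them, the barrier in electronic energy above the minimum at the reactant end of the path in the gas phase is 85.1 kcal/mol at B3LYP-D3(BJ)/def2-SVP, 86.8 kcal/mol at B3LYP/def2-SVP and 93.1 kcal/mol at M06-2X/def2-TZVP.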